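`CC(=O)O/[CH:2]=[CH:3]/[CH:7]=[CH:4]/C.N#C[C:6]#[CH:5]`

When one group on C2 of this diene is exchanged and the alkyne partner stays the same, which quantities line up with the barrier, and which run their own way?

Let us put it on the board and start with what all four members share. We take the acetoxy member as our example: `CC(=O)O/[CH:2]=[CH:3]/[CH:7]=[CH:4]/C.N#C[C:6]#[CH:5]>>CC(=O)O[C@H:2]1[CH:3]=[CH:7][C@@H:4](C)[C:6](C#N)=[CH:5]1`. The diene `C/[CH:4]=[CH:7]/[CH:3]=[CH:2]/OC(C)=O` meets the alkyne `[CH:5]#[C:6]C#N`, and the drawn product is `CC(=O)O[C@H:2]1[CH:3]=[CH:7][C@@H:4](C)[C:6](C#N)=[CH:5]1`. Two bonds form, C4-C6 and C2-C5, and the reacting atoms C2, C3, C7, C4, C6 and C5 make a ring of six atoms at the transition state. Around that ring the drawn bonds shift. C7-C3 rises to a double bond, C4-C7 drops to a single bond, C3-C2 drops to a single bond, and C6-C5 goes from a triple bond to a double bond.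

Let us read the ends of the two molecules. C2 and C4 are the two ends of the diene, and C5 and C6 are the two ends of the alkyne. C4 carries the methyl group, C6 carries the cyano group of the alkyne, and C5 carries a hydrogen. C4-C6 therefore joins the two carbons that bear those groups, and C2-C5 joins the varied carbon to the hydrogen-bearing end.

Now for what differs. Only the group on C2 changes, and C2 is one of the carbons that takes on a new bond. Beside the acetoxy member we draw the methoxy diene `C/[CH:4]=[CH:7]/[CH:3]=[CH:2]/OC`, the cyano diene `C/[CH:4]=[CH:7]/[CH:3]=[CH:2]/C#N` and the chloro diene `C/[CH:4]=[CH:7]/[CH:3]=[CH:2]/Cl`. The labels mean the same thing in all four. As drawn, the members fall into three groups by the atom attached to C2: oxygen in the acetoxy and methoxy members, carbon in the cyano member, chlorine in the chloro member. The two oxygen members part one atom out, with a carbonyl carbon behind the oxygen in the acetoxy member and a methyl carbon behind it in the methoxy member. The cyano member is the one whose product ring holds two cyano groups, on C2 and on C6.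

That leaves us with open questions. How high is the barrier for each member? Does the reaction energy line up with it? And at the transition state, where do the two new bonds stand, and what charge does C2 carry?

We begin with the barriers. To put numbers on them, we fix our convention: unless something else is named, an energy here is an electronic energy at ωB97M-V/def2-TZVP on geometries from B3LYP-D3(BJ)/def2-SVP in the gas phase, and a barrier is counted from the separated molecules. The calculation lays the four members out in rising order of the barrier in electronic energy above the separated molecules at ωB97M-V/def2-TZVP//B3LYP-D3(BJ)/def2-SVP in the gas phase: the acetoxy member, 17.9 kcal/mol, and the methoxy member, 18.5 kcal/mol, and the chloro member, 18.7 kcal/mol, about the same; the cyano member, 20.3 kcal/mol. The series spans a range of 2.4 kcal/mol between the lowest and the highest value of the barrier in electronic energy above the separated molecules at ωB97M-V/def2-TZVP//B3LYP-D3(BJ)/def2-SVP in the gas phase in the series.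

Next to this we set one other quantity at a time, and the reaction energy comes up now. It compares the two separate reactants with the drawn ring. In every member the same two bonds are made, and the group on C2 ends up on a ring carbon joined to C3 and C5, where it started on a doubly bonded carbon. Lined up in the same way, the four reactions come out in rising order of the reaction energy in electronic energy between the separate, relaxed molecules of the two sides at ωB97M-V/def2-TZVP//B3LYP-D3(BJ)/def2-SVP in the gas phase: the chloro member, -65.6 kcal/mol, and the acetoxy member, -65.3 kcal/mol, about the same; the methoxy member, -61.6 kcal/mol; the cyano member, -59.8 kcal/mol.

Let us move to the transition state itself, where two bonds are in the making and we can ask how long each one is. We fix our terms here: by bond order is meant the Wiberg bond order in the IAO basis, by charge the IAO charge, at B3LYP-D3(BJ)/def2-SVP. We start with C4-C6, the bond at the methyl end of the diene. In rising order of the length of C4-C6 at the transition state: the methoxy member, 2.49 Å; the cyano member, 2.53 Å; the chloro member, 2.62 Å, and the acetoxy member, 2.63 Å, about the same.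

Then we turn to C2-C5, the bond at the carbon that bears the varied group. The two oxygen members have a C2-C5 distance of 2.04 Å at the transition state of the acetoxy member and a C2-C5 distance of 2.07 Å at the transition state of the methoxy member. The other two members have a C2-C5 distance of 2.07 Å at the transition state of the cyano member and a C2-C5 distance of 2.04 Å at the transition state of the chloro member.

Which of the two new bonds has come further in each member? For the oxygen members, at the transition state of the methoxy member, C2-C5 is further along than C4-C6, and C2-C5 is further along than C4-C6 at the transition state of the acetoxy member. For the remaining pair, C2-C5 is further along than C4-C6 at the transition state of the cyano member, and C2-C5 is further along than C4-C6 at the transition state of the chloro member. Where on the path does the saddle point stand? The transition state is early in all four members.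

One atom remains, the one that holds the varied group: oxygen is attached to it in two members, carbon in one and chlorine in one. What charge does C2 carry at the saddle point? In rising order of the charge on C2 at the transition state: the cyano member, -0.16 e; the chloro member, -0.12 e; the acetoxy member, 0.07 e; the methoxy member, 0.10 e.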